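What barrier does the step `C[C:5](=[O:8])[N:4](C)[SiH3:9]>>C/[C:5]([O:8][SiH3:9])=[N:4]\C` have, and how does that number change with the way it is quoted? N4 bears a methyl group and the silyl group, and it is joined to C5. C5 bears a second methyl group and a double bond to O8. As drawn, from left to right, this step is a 1,3-shift of a silyl group from nitrogen to oxygen. Si9-O8 forms and Si9-N4 breaks. N4-C5 rises to a double bond and C5-O8 drops to a single bond.

The forecaster pictured silicon bound to N4 and O8 at once. It expected both bonds to silicon to stretch, and it expected silicon's readiness to expand its coordination to ease that cost. The forecaster reasoned that the silicon-oxygen bond would be stronger than the silicon-nitrogen bond and would favour the product. It argued that the lost conjugation of the nitrogen lone pair with the carbonyl would oppose that. It concluded that the product should lie below the reactant.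

Energies are given in electronic energy at ωB97M-V/def2-TZVP//B3LYP-D3(BJ)/def2-SVP in the gas phase, unless something else is named, and a barrier is counted from the reactant at its lowest located minimum. The calculation gives a barrier in electronic energy above the reactant at its lowest located minimum at ωB97M-V/def2-TZVP//B3LYP-D3(BJ)/def2-SVP in the gas phase that comes to 11.5 kcal/mol. The blind forecast of 25.0 kcal/mol for the barrier in electronic energy above the reactant at its lowest located minimum at ωB97M-V/def2-TZVP//B3LYP-D3(BJ)/def2-SVP in the gas phase came out 13.5 kcal/mol too high.

Turning to the vibrations, the step shows a barrier in electronic energy with zero-point energy above the reactant at its lowest located minimum at ωB97M-V/def2-TZVP//B3LYP-D3(BJ)/def2-SVP in the gas phase that comes to 10.9 kcal/mol. Enthalpy is the next kind, with a barrier in enthalpy above the reactant at its lowest located minimum at ωB97M-V/def2-TZVP//B3LYP-D3(BJ)/def2-SVP in the gas phase that comes to 10.7 kcal/mol. Free energy comes after it, with a barrier in free energy (harmonic, 1 atm) above the reactant at its lowest located minimum at ωB97M-V/def2-TZVP//B3LYP-D3(BJ)/def2-SVP in the gas phase that comes to 10.8 kcal/mol. The standard state is the next variable, and here the step has a barrier in free energy (harmonic, 1 M) above the reactant at its lowest located minimum at ωB97M-V/def2-TZVP//B3LYP-D3(BJ)/def2-SVP in the gas phase that comes to 10.8 kcal/mol.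

The treatment of low modes after Grimme gives each vibration an entropy between that of a harmonic oscillator and that of a free rotor, closer to the rotor the softer the vibration, while zero-point energy and enthalpy stay harmonic. That treatment yields a barrier in free energy (low modes after Grimme, 1 atm) above the reactant at its lowest located minimum at ωB97M-V/def2-TZVP//B3LYP-D3(BJ)/def2-SVP in the gas phase that comes to 11.1 kcal/mol. With the standard state changed, it yields a barrier in free energy (low modes after Grimme, 1 M) above the reactant at its lowest located minimum at ωB97M-V/def2-TZVP//B3LYP-D3(BJ)/def2-SVP in the gas phase that comes to 11.1 kcal/mol.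

Now the level of theory. Keeping the structures of the saddle point and of the minima on both sides as B3LYP-D3(BJ)/def2-SVP gave them, the barrier in electronic energy above the reactant at its lowest located minimum in the gas phase is 13.7 kcal/mol at B3LYP-D3(BJ)/def2-SVP, 12.5 kcal/mol at B3LYP-D3(BJ)/6-31G(d), 15.1 kcal/mol at M06-2X/6-311+G(d,p), 12.7 kcal/mol at ωB97X-D/def2-TZVP and 11.5 kcal/mol at ωB97M-V/def2-TZVP. Against the level of the geometries, two of these can be read as shifts. Going from B3LYP-D3(BJ)/def2-SVP to B3LYP-D3(BJ)/6-31G(d)//B3LYP-D3(BJ)/def2-SVP, in electronic energy in the gas phase, lowers the barrier, counted from the reactant at its lowest located minimum, by 1.2 kcal/mol. Going from B3LYP-D3(BJ)/def2-SVP to M06-2X/6-311+G(d,p)//B3LYP-D3(BJ)/def2-SVP, in electronic energy in the gas phase, raises the barrier, counted from the reactant at its lowest located minimum, by 1.4 kcal/mol.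

Solvent comes next: going from the gas phase to a conductor-like polarizable continuum model of acetonitrile at B3LYP-D3(BJ)/def2-SVP, in electronic energy, moves the barrier, counted from the reactant at its lowest located minimum, by 0.1 kcal/mol, which counts as about the same, and going from the gas phase to the SMD (solvation model based on density) continuum model of acetonitrile at B3LYP-D3(BJ)/def2-SVP, in electronic energy, moves the barrier, counted from the reactant at its lowest located minimum, by 0.4 kcal/mol, which counts as about the same. The second solvent is treated the same way: going from the gas phase to a conductor-like polarizable continuum model of toluene at B3LYP-D3(BJ)/def2-SVP, in electronic energy, moves the barrier, counted from the reactant at its lowest located minimum, by 0.0 kcal/mol, which counts as about the same, and going from the gas phase to the SMD (solvation model based on density) continuum model of toluene at B3LYP-D3(BJ)/def2-SVP, in electronic energy, moves the barrier, counted from the reactant at its lowest located minimum, by 0.1 kcal/mol, which counts as about the same.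

The step ends at the product. The path has a 3.8 kcal/mol reaction energy in electronic energy between the minima at the two ends of the path at ωB97M-V/def2-TZVP//B3LYP-D3(BJ)/def2-SVP in the gas phase. The molecules show a 3.8 kcal/mol reaction energy in electronic energy between the separate, relaxed molecules of the two sides at ωB97M-V/def2-TZVP//B3LYP-D3(BJ)/def2-SVP in the gas phase. A further level gives a 5.5 kcal/mol reaction energy in electronic energy between the minima at the two ends of the path at B3LYP-D3(BJ)/def2-SVP in the gas phase. The blind forecast of -3.0 kcal/mol for the reaction energy in electronic energy between the separate, relaxed molecules of the two sides at ωB97M-V/def2-TZVP//B3LYP-D3(BJ)/def2-SVP in the gas phase came out 6.8 kcal/mol too low.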